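`O=c1o[cH:5][cH:2][cH:6][c:3]1Cl.COB(OC)[C:4]#[CH:1]>>COB(OC)[C:4]1=[CH:1][C@@:3]2(Cl)C(=O)O[C@@H:5]1[CH:2]=[CH:6]2`

`O=c1o[cH:5][cH:2][cH:6][c:3]1Cl.[CH:1]#[CH:4]>>O=C1O[C@@H:5]2[CH:2]=[CH:6][C@@:3]1(Cl)[CH:1]=[CH:4]2`

Read from left to right, both reactions drawn here are of one class: each is a Diels-Alder reaction of a 2-pyrone with an alkyne.

Same in the dimethoxyboryl member and the hydrogen member: the pyrone, a six-membered ring holding one oxygen, with a carbonyl carbon next to that oxygen and a chlorine on C3. Going round from the ring oxygen, the atoms run C5, C2, C6, C3, then the carbonyl carbon. C5, C2 and C6 each carry one hydrogen. C3 and C5 are the diene ends, and they take up the alkyne.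

In both members two bonds form: C3-C1 and C5-C4. No bond breaks as drawn. C6-C2 rises to a double bond. C3-C6 and C2-C5 each drop to a single bond. C1-C4 starts as the triple bond of the alkyne and ends as a double bond.

The one change sits on C4. In the hydrogen member the alkyne is acetylene, with one hydrogen on C1 and one on C4. In the dimethoxyboryl member a boron carrying two methoxy groups replaces the hydrogen on C4, and C1 keeps its hydrogen. The group stands directly on a reacting atom: C4 is the atom that takes the new bond to C5.

Each product is a bridged bicyclic lactone. C3 and C5 are the bridgeheads, joined by three two-atom bridges: the carbonyl carbon with the ring oxygen, C6-C2, and C1-C4. The chlorine stays on C3, and in the dimethoxyboryl member the boron stays on C4.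

Each structure is optimised at B3LYP-D3(BJ)/def2-SVP, and the harmonic frequencies are computed on it at the same level; the two barriers have the same kind of zero: the separated molecules; the barriers are given at B3LYP-D3(BJ)/def2-SVP, in the gas phase, all of them; gaps of 1.0 kcal/mol or less are left uncalled; to get the zero-point-corrected energy, the harmonic vibrations' zero-point energy is added to the electronic energy.

In electronic energy the barrier is 14.8 kcal/mol for the dimethoxyboryl member and 17.9 kcal/mol for the hydrogen member, a gap of 3.1 kcal/mol with the dimethoxyboryl member as the lower.

The barriers in the zero-point-corrected energy are 15.5 kcal/mol for the dimethoxyboryl member and 18.9 kcal/mol for the hydrogen member: the dimethoxyboryl member has the lower barrier, by 3.4 kcal/mol.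

The dimethoxyboryl member's barrier moves by +0.7 kcal/mol from electronic energy to the zero-point-corrected energy, the hydrogen member's by +1.0 kcal/mol; the gap, the hydrogen member's barrier less the dimethoxyboryl member's, goes from +3.1 kcal/mol to +3.4 kcal/mol: a move of 0.3 kcal/mol.

Among 533 counted pairs that 315 reactions of the class form, a barrier's move has a median size of 0.7 kcal/mol, a gap's move one of 0.2 kcal/mol, and eight of ten gaps move by no more than 0.3 kcal/mol; among the 344 pairs with a called gap in electronic energy the order is the same in the zero-point-corrected energy for 336, the other way round for none and too close to call for 8; this pair is one of those counted.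

With a further pair of the class in view, the gap in electronic energy stands for the gap in the zero-point-corrected energy, give or take 0.3 kcal/mol in eight cases of ten; a barrier by itself moves by 0.7 kcal/mol in the median, at least twice as far as a gap (0.2 kcal/mol); these numbers leave aside how near the harmonic treatment comes to the truth.

Here the gap moves by 0.3 kcal/mol, which is within the allowance of 0.3 kcal/mol; the dimethoxyboryl member has the lower barrier in electronic energy and in the zero-point-corrected energy alike: the order holds.

How often such an estimate holds was counted on some computed cases of the class; for further cases it may hold less often.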